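Question: in the step `C[C:8](=O)[O:3][N-:7][C:4](=[O:2])[c:9]1ncco1>>C[C:8](=O)[O-:3].c1co[c:9]([N:7]=[C:4]=[O:2])n1`, which bonds change, in what order do they change, and how high is the barrier?

In the reactant `C[C:8](=O)[O:3][N-:7][C:4](=[O:2])[c:9]1ncco1`, N7 carries the negative charge and stands between two groups. On one side it is bonded to C4, a carbonyl carbon with O2 as its doubly bonded oxygen. On the other side it is bonded to O3, and O3 bears an acetyl group through C8. The ring of the reactant has five atoms, one of them nitrogen and one of them oxygen. C9 is the ring carbon between those two atoms, and C4 is its substituent.

Setting the two sides of the drawing against each other gives the bonds. C9-N7 forms, C9-C4 breaks and N7-O3 breaks: one bond forms and two break. C4-N7 rises to a double bond. The ring thus passes from C4 to N7. O3 departs with C8 as the carboxylate ion `CC(=O)[O-]`, and N7, C4 and O2 stay on the ring in `O=C=Nc1ncco1`. As drawn, from left to right, this step is a Lossen rearrangement of an O-acyl hydroxamate anion to an isocyanate and a carboxylate ion.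

Now for the path itself, with two conventions. The level is B3LYP-D3(BJ)/ma-def2-SVP (with p functions on hydrogen) in a conductor-like polarizable continuum model of water and the energies are given in electronic energy, unless something else is named; a barrier is counted from the minimum at the reactant end of the path; the geometries were optimised in that medium too. By bond order is meant the Wiberg bond order in the IAO basis.

The bonds to watch are C9-N7, C9-C4 and N7-O3. 26% into the stretch of the path in which the bonds change, the electronic energy at B3LYP-D3(BJ)/ma-def2-SVP (with p functions on hydrogen) in a conductor-like polarizable continuum model of water stands at 24.6 kcal/mol above the minimum at the reactant end of the path; C9-N7 is 2.03 Å long (bond order 0.17), C9-C4 is 1.55 Å long (0.81), N7-O3 is 1.88 Å long (0.57).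

How high does the path reach? The calculation gives a barrier of 30.6 kcal/mol in electronic energy above the minimum at the reactant end of the path at B3LYP-D3(BJ)/ma-def2-SVP (with p functions on hydrogen) in a conductor-like polarizable continuum model of water. Beside it stands a barrier of 35.2 kcal/mol in electronic energy above the minimum at the reactant end of the path at ωB97M-V/def2-TZVP//B3LYP-D3(BJ)/ma-def2-SVP (with p functions on hydrogen) in a conductor-like polarizable continuum model of water.

Where does the transition state lie? The transition state lies at 42% of the stretch of the path in which the bonds change. The three forming and breaking bonds have made 46% of their change in bond order at the transition state, on average: by that measure (under 40% early, over 60% late) it is central; where it lies on the way, in per cent of the stretch, is another measure.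

And what do C9-N7, C9-C4 and N7-O3 look like there? 42% into the stretch of the path in which the bonds change, the electronic energy at B3LYP-D3(BJ)/ma-def2-SVP (with p functions on hydrogen) in a conductor-like polarizable continuum model of water stands at 30.6 kcal/mol above the minimum at the reactant end of the path; C9-N7 is 1.82 Å long (bond order 0.41), C9-C4 is 1.59 Å long (0.66), N7-O3 is 2.10 Å long (0.28).

Do the bonds change together or one after the other? Along the path C9-N7 lags behind N7-O3, and along the path N7-O3 changes before C9-C4. Each bond can be placed on the stretch by its own midpoint: N7-O3 reaches half of its change at 32% of the stretch of the path in which the bonds change, C9-N7 reaches half of its change at 50% of that stretch, and C9-C4 reaches half of its change at 55% of that stretch. Along the path the bonds change in one stage.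

The same three bonds, C9-N7, C9-C4 and N7-O3, are the ones to read once again. 97% into the stretch of the path in which the bonds change, the electronic energy at B3LYP-D3(BJ)/ma-def2-SVP (with p functions on hydrogen) in a conductor-like polarizable continuum model of water stands at 10.6 kcal/mol below the minimum at the reactant end of the path; C9-N7 is 1.39 Å long (bond order 1.01), C9-C4 is 2.07 Å long (0.06), N7-O3 is 2.58 Å long (0.01).

At 97% of that stretch the path is not yet at its end: the energy there lies 22.3 kcal/mol above the minimum at the product end of the path. The step has a reaction energy of -32.9 kcal/mol in electronic energy between the minima at the two ends of the path at B3LYP-D3(BJ)/ma-def2-SVP (with p functions on hydrogen) in a conductor-like polarizable continuum model of water.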